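Student: How near can one come to the saddle point of this rearrangement from the drawing alone?

Begin with what the forecaster could see, and what not. It had the two structures, `COC(OC)/[CH:9]=[CH:8]/[O:7][CH2:5][CH:1]=[CH2:3]` and `COC(OC)[C@@H:9]([CH2:3][CH:1]=[CH2:5])[CH:8]=[O:7]`, the bonds that change, the method and the medium. It had no number of the calculation. From the drawing anyone can read the skeleton. An allyl group hangs on O7 through C5, and O7 is bonded to the alkene carbon C8. The neighbour C9 carries the carbon with the two methoxy groups. C9-C3 forms and O7-C5 breaks. C8-O7 rises to a double bond, and so does C5-C1. C9-C8 drops to a single bond, and so does C1-C3. The reacting atoms C9, C8, O7, C5, C1 and C3 form a ring of six atoms at the transition state, a chair.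

Now the reasoning. The forecaster reasoned that the allyl side carries no substituent and would therefore add no push of its own. The acetal carbon on C9 was thought to pull electrons mildly by induction. The forecaster argued that this pull could steady some negative character at the end of the enol ether, so it expected a barrier slightly below that of an unsubstituted allyl vinyl ether. The effect should stay small, it reasoned, because the acetal oxygens are one atom removed and could not conjugate. For the geometry, the forecaster expected the breaking carbon-oxygen bond to be stretched but still holding, and it expected the new carbon-carbon contact to be long. It pictured the bond orders as roughly midway in both directions, so it guessed a central transition state.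

Let us go through the computed saddle point item by item. The optimised structure has C9-C3 measuring 2.33 Å at the transition state, against C9-C3 measuring 1.54 Å at the product end of the path. For this forming bond, the blind forecast of 2.25 Å for C9-C3 at the transition state was 0.08 Å too short, which counts as a hit. The bond that breaks appears as O7-C5 measuring 1.91 Å, against O7-C5 measuring 1.42 Å at the reactant end of the path. The blind forecast of 1.92 Å for O7-C5 at the transition state was 0.01 Å too long, which counts as a hit.

How far have the bonds come? A word on terms: bond orders are Wiberg bond orders in the IAO basis and charges are IAO charges, at B3LYP-D3(BJ)/def2-SVP. In the calculation C9-C3 has made 31% of its change in bond order at the transition state, while O7-C5 has made 52% of its change in bond order. Further, on average the two forming and breaking bonds stand at 42% of their change in bond order. As to the position on the path, the blind forecast that the transition state would be central holds: the saddle point is central.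

The height remains. Throughout, energies are given in electronic energy at ωB97M-V/def2-TZVP//B3LYP-D3(BJ)/def2-SVP in the gas phase, unless something else is named, and a barrier is counted from the reactant at its lowest located minimum. The climb to the chair comes out as a barrier in electronic energy above the reactant at its lowest located minimum at ωB97M-V/def2-TZVP//B3LYP-D3(BJ)/def2-SVP in the gas phase that comes to 31.7 kcal/mol. On that height: the blind forecast of 27.0 kcal/mol for the barrier in electronic energy above the reactant at its lowest located minimum at ωB97M-V/def2-TZVP//B3LYP-D3(BJ)/def2-SVP in the gas phase was 4.7 kcal/mol too low.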